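Which bonds have to be made and broken in the step `CC(=O)[N-:7]/[N+:5](C)=[N:2]/C.COC(=O)[CH:1]=[CH2:8]>>COC(=O)[C@@H:1]1[N:2](C)[N:5](C)[N:7](C(C)=O)[CH2:8]1`, and what does the drawing place at the reacting atoms?

The step drawn here, read from left to right, is a 1,3-dipolar cycloaddition of an azimine to an alkene.

Two bonds form, N2-C1 and N7-C8, and two drawn double bonds are gone: N2-N5 drops to a single bond, and C1-C8 drops to a single bond. The left side holds two molecules. One is the azimine `C/[N:2]=[N+:5](\C)[N-:7]C(C)=O`, an open chain of three nitrogens, N2, N5 and N7. N2 is a chain end, part of the nitrogen double bond, and carries a methyl group. N5, the middle atom, carries a methyl group and the formal positive charge. N7, the opposite chain end, carries an acetyl group and the formal negative charge. The other molecule is methyl acrylate, `[CH2:8]=[CH:1]C(=O)OC`, whose double bond joins C1, which bears the methoxycarbonyl group, to C8, a methylene end. The right side holds one molecule, `COC(=O)[C@H:1]1[CH2:8][N:7](C(C)=O)[N:5](C)[N:2]1C`, a five-membered ring of three nitrogens and two carbons, with formal charges on none of its atoms. In this ring the methyl-bearing N2 is bonded to the ester-bearing C1, and the acetyl-bearing N7 is bonded to the methylene carbon C8. The product is drawn with one configuration at C1, a stereocentre of the ring.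

The two reaction energies told here are taken between the separate, relaxed molecules of the two sides, as the product side's energy less the reactant side's; everything here is at B3LYP-D3(BJ)/def2-SVP in the gas phase, the geometries and harmonic frequencies too; in this class two molecules become one; free energies are for ideal gases at 298.15 K, each species at 1 atm. The correction of this step is +18.7 kcal/mol: its reaction energy is -48.0 kcal/mol in electronic energy and -29.3 kcal/mol in free energy. +15.1 kcal/mol is the entropy term by itself: two freely moving molecules have become one, which trades translation and rotation for vibration; beside the entropy term stands +3.6 kcal/mol of zero-point energy and thermal enthalpy. Over 22,021 computed steps of every class in which two molecules become one (up to 28 non-hydrogen atoms), the median of the corrections is +18.1 kcal/mol and four in five fall between +16.1 kcal/mol and +19.7 kcal/mol; where no class is known, add 18.1 kcal/mol to the electronic reaction energy and keep a margin of 2.0 kcal/mol. That count is mostly of cycloadditions, though, and a whole class of any kind can lie outside its margin, often at about 15 kcal/mol. Counting this class alone, 232 steps give a median correction of +19.0 kcal/mol, four in five between +17.4 kcal/mol and +19.8 kcal/mol; the step told here stands inside that range. Knowing the class sharpens the estimate: add 19.0 kcal/mol to the electronic reaction energy of a further step to reach the one in free energy, margin 1.6 kcal/mol, that range's farthest reach from its median; neither margin says how accurate a reaction energy is at this level: each measures the spread of the correction. For this step the count of molecules alone leads to -29.9 kcal/mol, the calculation to -29.3 kcal/mol: a gap of 0.6 kcal/mol, inside the count's margin of 2.0 kcal/mol. The class's rule on this step: -48.0 kcal/mol plus 19.0 kcal/mol gives -29.0 kcal/mol, 0.3 kcal/mol from the computed -29.3 kcal/mol, inside the class's margin of 1.6 kcal/mol; here the class's rule comes nearer.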